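`COc1ccc([N+:7]([BH3-:5])=[C:4](C)C)cc1`

On the nitrogen N7 of the reactant sit three groups: a phenyl ring that carries a methoxy group para to N7, the boron B5, and the carbon C4, joined to N7 by a double bond. B5 bears three hydrogens, one of them the named H5, and C4 bears two methyl groups. The formal charges stand on the two neighbours: a positive one on N7, a negative one on B5. The step as drawn is `COc1ccc([N+:7]([BH3-:5])=[C:4](C)C)cc1>>COc1ccc([N:7]([BH2:5])[CH:4](C)C)cc1`. The step drawn here, read from left to right, is a hydride shift from boron to carbon in the Lewis adduct of a borane and an imine. The step starts from the Lewis adduct of the borane and the imine, and the B-N bond stays; the saddle point and the path are computed here for that adduct alone, in the gas phase. Between the two sides the hydrogen H5 changes partners: B5-H5 breaks and H5-C4 forms. C4-N7, the double bond of the reactant, drops to a single bond. In the product N7 and B5 are formally neutral, B5 bears two hydrogens, and C4 bears the former H5 beside its two methyl groups, as the centre of an isopropyl group on N7. The class here is one where one molecule passes through the saddle point; the barriers stand above the reactant at its lowest located minimum, and B3LYP-D3(BJ)/def2-SVP, gas phase, supplied energies, geometries and harmonic frequencies. Zero-point energy is what a molecule's vibrations keep at absolute zero; a barrier takes in its change from starting point to saddle point. This step's barrier is 26.4 kcal/mol in electronic energy and 25.5 kcal/mol with zero-point energy: a correction of -0.9 kcal/mol. With 108 of the class's steps counted the median correction is -1.4 kcal/mol; four in five range from -1.7 kcal/mol to -0.9 kcal/mol; the step told here lies at the upper end of that range. Taking 1.4 kcal/mol off the electronic barrier of each of these steps gave the one with zero-point energy to within 0.5 kcal/mol in at least four cases in five: the margin to keep. Checked on this step itself: 25.0 kcal/mol from the rule, 25.5 kcal/mol from the calculation, a distance of 0.5 kcal/mol, inside the margin.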